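Which groups sit at the reacting atoms? In `C[Si](C)(C)[C:2]1=[C:6](C)[N:4](C)[C:5](=[O:9])[C:1]1=O>>C[Si](C)(C)[C:2](/[C:6](C)=[N:4]/C)=[C:1]=O.[C-:5]#[O+:9]`, a methyl group sits on N4, a second methyl group on C6, and a trimethylsilyl group on C2.

The step drawn here, read from left to right, is a loss of carbon monoxide from a pyrrole-2,3-dione to an imidoylketene.

What does the reactant look like? It is a five-membered ring of C1, C2, C6, N4 and C5. N4 is bonded to the carbonyl carbon C5, which bears O9. C1, the neighbour of C5, is a second carbonyl carbon. C2 and C6 share the carbon-carbon double bond of the ring.

Which bonds break? N4-C5 breaks and C5-C1 breaks. These are the two ring bonds of C5, which leaves with O9.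

What do the products look like? One is carbon monoxide, `[C-:5]#[O+:9]`, drawn with a triple bond between C5 and O9, a negative formal charge on C5 and a positive one on O9. The other, `C/[N:4]=[C:6](\C)[C:2](=[C:1]=O)[Si](C)(C)C`, is an open chain. C1-C2 rises to a double bond, and C1 is the ketene carbon. N4-C6 rises to a double bond. C2-C6 drops to a single bond.

Every barrier here is an electronic energy at B3LYP-D3(BJ)/def2-SVP; every structure stays as optimised in the gas phase; a solvent model changes the energy alone; every barrier is taken from the reactant at its lowest located minimum. This step has a barrier of 46.2 kcal/mol in the gas phase and one of 51.0 kcal/mol in a conductor-like polarizable continuum model of acetonitrile: the change of medium shifts the barrier by +4.8 kcal/mol. Among the steps counted for the class, 245 in all, the barrier shifts by a median of +5.1 kcal/mol, in eight of ten steps by +4.0 kcal/mol to +6.0 kcal/mol; this step is one of the counted; it lies within that span. If a further step of this class is in question, the estimate of the barrier in the conductor-like model of acetonitrile is the value in the gas phase plus 5.1 kcal/mol, the margin being 1.1 kcal/mol, the farthest that the span runs from its median; the margin is on the shift alone, not on how true the continuum model is. This step's barrier by the rule is 46.2 kcal/mol plus 5.1 kcal/mol, which is 51.3 kcal/mol; in the conductor-like model of acetonitrile the calculation finds 51.0 kcal/mol; the two lie 0.3 kcal/mol apart, inside the margin; without the 5.1 kcal/mol of the rule the gap is 4.8 kcal/mol.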